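`O=[S@:9](c1ccc(Cl)cc1)[O:6][CH2:8][C:7]#[CH:5]>>O=[S@@:9](c1ccc(Cl)cc1)([CH:5]=[C:7]=[CH2:8])=[O:6]`

`COC[S@@:9](=O)[O:6][CH2:8][C:7]#[CH:5]>>COC[S@:9](=O)([CH:5]=[C:7]=[CH2:8])=[O:6]`

As drawn, from left to right, either reaction is a [2,3] rearrangement of a propargyl sulfinate to an allenyl sulfone.

Same in both: the propargyl chain and the sulfur centre it is attached to. Each reactant is a sulfinate ester. S9 carries one doubly bonded oxygen, a single bond to O6 and one carbon group. O6 is joined to the methylene carbon C8, C8 to C7, and C7 by a triple bond to the terminal carbon C5, which bears a hydrogen. Bond changes, told once for both: C5-S9 forms and C8-O6 breaks. As drawn, C5-C7 goes from triple to double, while C7-C8 and O6-S9 go from single to double. At the transition state the reacting atoms form a ring of five atoms.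

The one changed group is the carbon group on S9. The 4-chlorophenyl member has a benzene ring there, with chlorine on the ring carbon opposite the one bonded to S9. The methoxymethyl member has a methylene carbon there, bearing a methoxy oxygen. Either way, the group sits directly on S9, an atom that gains a bond. Each product is an allenyl sulfone: S9 holds its carbon group, two doubly bonded oxygens and C5, and the allene runs through C5, C7 and C8, ending in a methylene.

The zero of both barriers is the reactant at its lowest located minimum; which barrier is the lower is said only for gaps over 1.0 kcal/mol; the numbers compared are barriers at B3LYP-D3(BJ)/def2-SVP in the gas phase; both kinds of energy are asked on one set of geometries, optimised at B3LYP-D3(BJ)/def2-SVP, with the harmonic frequencies from there; a free energy here means 298.15 K and an ideal gas at 1 atm for every molecule.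

In electronic energy, the 4-chlorophenyl member has a barrier of 32.5 kcal/mol and the methoxymethyl member one of 34.1 kcal/mol: the two lie 1.6 kcal/mol apart, and the 4-chlorophenyl member has the lower barrier.

The barriers in free energy are 34.5 kcal/mol for the 4-chlorophenyl member and 34.4 kcal/mol for the methoxymethyl member; with 0.1 kcal/mol between the two, the barriers are too close to call.

Going from electronic energy to free energy, the barrier of the 4-chlorophenyl member moves by +2.0 kcal/mol, that of the methoxymethyl member by +0.3 kcal/mol; the methoxymethyl member's barrier less the 4-chlorophenyl member's makes a gap of +1.6 kcal/mol before the change and of -0.1 kcal/mol after, a move of 1.7 kcal/mol.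

Among 39 counted pairs that 33 reactions of the class form, a gap moves by 0.5 kcal/mol in the median where a barrier moves by 1.1 kcal/mol (sizes alone), and by 1.6 kcal/mol or less in eight pairs of ten; of the 13 pairs whose gap is called in electronic energy, the order is kept in free energy by 10, turned round by none and too close to call for 3; the count holds this pair too.

Turning to a further pair of the class, what the gap is in electronic energy serves as the estimate in free energy, and 1.6 kcal/mol is what eight of ten keep within; a single barrier is another matter: its median move, 1.1 kcal/mol, is at least twice the gap's, 0.5 kcal/mol; what is counted is how the change of the kind of energy carries through a pair, not the error of the harmonic treatment.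

Here the gap moves by 1.7 kcal/mol and so lies beyond the 1.6 kcal/mol that eight of ten keep; the order of the two is called in electronic energy and too close to call in free energy.

How often such an estimate holds was counted on some computed cases of the class; for further cases it may hold less often.

A basis as small as def2-SVP describes oxidised sulfur poorly. On the same geometries the more reliable ωB97M-V/def2-TZVP gives electronic barriers of 28.2 kcal/mol for the 4-chlorophenyl member and 27.5 kcal/mol for the methoxymethyl member. By those values the two barriers are too close to rank. In free energy, by the same corrections as above, they become 30.2 kcal/mol for the 4-chlorophenyl member and 27.8 kcal/mol for the methoxymethyl member, so there the methoxymethyl member has the lower barrier.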